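The bonds to be made in `c1ccc(O[C:7]([CH:2]=[C:8]=[O:4])=[O:1])cc1.FC[CH:3]=[O:9]>>FC[C@@H:3]1[O:1][C:7](Oc2ccccc2)=[CH:2][C:8](=[O:4])[O:9]1` are O1-C3 and C8-O9, and no bond has to be broken outright. What does each molecule bring? On the left you have a chain of four heavy atoms plus one: O1 is doubly bonded to C7, C7 is singly bonded to C2, C2 is doubly bonded to C8, and C8 is doubly bonded to O4. C7 also carries the phenoxy group, and C2 carries one hydrogen. So you can read C2, C8 and O4 as a ketene unit, and C7 with O1 as the carbonyl of a phenyl ester. On the right stands the aldehyde: C3 bears one hydrogen and the fluoromethyl group, and it is doubly bonded to O9.

Where do the new bonds land? O1, the ester oxygen of the carbonyl, joins C3, the aldehyde carbon. O9, the aldehyde oxygen, joins C8, the central carbon of the ketene unit. Now walk round the result, `[O:4]=[C:8]1[CH:2]=[C:7](Oc2ccccc2)[O:1][C@@H:3](CF)[O:9]1`: O1, C7, C2, C8, O9, C3, and back to O1. That is a six-membered ring as drawn.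

What becomes of the old bonds? C3-O9 drops to a single bond, and C3 ends up holding two ring oxygens, its hydrogen and the fluoromethyl group. O1-C7 drops to a single bond. C2-C8 drops to a single bond, and C7-C2 rises to a double bond. As drawn, C8 holds O4 as a carbonyl oxygen and carries O9 as well. Does anything leave? Nothing does: every atom of both molecules stands in the product, the phenoxy group is still on C7, and C2 and C3 each hold their hydrogen.

How high is the barrier to this ring closure?

No structure was relaxed in a solvent: each number there rests on single points at the gas-phase geometries and is set against the gas phase; energies are electronic, at B3LYP-D3(BJ)/def2-SVP, the barrier counted from the complex of the two partners; 0.5 kcal/mol or less counts as about the same. For the closure of this ring the calculation gives a barrier of 8.0 kcal/mol in the gas phase. Acetonitrile lowers the barrier by 0.1 kcal/mol in the conductor-like model and lowers it by 0.8 kcal/mol in SMD: the first counts as about the same as in the gas phase. The fluoromethyl group on C3 stands outside the ring as drawn. Toluene leaves the barrier unchanged to the tenth of a kcal/mol in the conductor-like model and lowers it by 0.5 kcal/mol in SMD: both count as about the same as in the gas phase. In the conductor-like model the barrier comes out about the same in acetonitrile and in toluene: 0.1 kcal/mol apart. Charges are IAO charges. The labelled atoms are O1 and C7 of the ester carbonyl, C2, C8 and O4 of the ketene unit, and C3 and O9 of the aldehyde; at them O1-C3 and C8-O9 form, C7-C2 rises to a double bond, and O1-C7, C2-C8 and C3-O9 drop to single bonds. At the transition state the labelled atoms bear about as much charge, signs aside, as at the reactant end of the path. Take 100 steps computed alike whose labelled atoms bear about as much charge, signs aside, at the transition state: acetonitrile in the conductor-like model lowers the barrier in 46 of them, leaves it about the same in 36 and raises it in 18; this step is among the 36 with about the same barrier; in SMD acetonitrile lowers this step's barrier.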